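`Fc1ccccc1[C:5]#[N+:8][S-:7].c1cc([C:3]#[CH:2])co1`

Question: for four members of one cycloaddition that differ in the group on C5, how high is the barrier, and which other quantities change from member to member beside it?

The reacting atoms are the same in all four. On one side stands a carbon-nitrogen-sulfur unit: C5 is triple-bonded to N8, N8 carries the formal positive charge, and S7, bonded to N8, carries the formal negative charge. On the other side stands the alkyne `[CH:2]#[C:3]c1ccoc1`, the same molecule in every member. Its terminal carbon C2 bears a hydrogen. Its internal carbon C3 bears a furan ring, attached through a ring carbon that has no bond to the ring oxygen. Two new bonds form, C5-C3 and S7-C2. The drawn triple bonds C5-N8 and C3-C2 are both taken into the ring of the product. The whole reaction, drawn for the 2-fluorophenyl member, is `Fc1ccccc1[C:5]#[N+:8][S-:7].c1cc([C:3]#[CH:2])co1>>Fc1ccccc1-[c:5]1[n:8][s:7][cH:2][c:3]1-c1ccoc1`. Every product holds a five-membered ring with nitrogen bonded to sulfur, as in `Fc1ccccc1-[c:5]1[n:8][s:7][cH:2][c:3]1-c1ccoc1`. In that ring S7 stands between N8 and C2, and C3 stands between C2 and C5. The group on C5 and the furan ring on C3 therefore sit on neighbouring ring atoms.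

What differs is the group bonded to C5, and the members fall into two pairs. In `Fc1ccccc1[C:5]#[N+:8][S-:7]`, the 2-fluorophenyl member, and in `[S-:7][N+:8]#[C:5]c1ccc(Cl)cc1`, the 4-chlorophenyl member, C5 is bonded directly to a carbon of a benzene ring. The fluorine stands on the ring carbon next to the one that bears C5. The chlorine stands on the ring carbon opposite the one that bears C5. In `CCC[C:5]#[N+:8][S-:7]`, the propyl member, and in `COC(=O)C[C:5]#[N+:8][S-:7]`, the (methoxycarbonyl)methyl member, C5 is bonded to a methylene carbon instead. Beyond that methylene the propyl member continues as a saturated chain of two further carbons. The other member carries an ester group there, with the carbonyl carbon bonded to the methylene and a methyl group on the second oxygen.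

The forecaster reasoned that the ranking would turn on how the group on C5 would shape the dipole. It expected that the two aryl members would have higher barriers than the two members with a methylene on C5. The forecaster reasoned that an aryl ring conjugated with the dipole would lower the ground state, and that this delocalization would be partly lost as the dipole bent at C5 on the way to the transition state. The forecaster expected that the 2-fluorophenyl member would stand highest of all, because the ortho fluorine would come close to the incoming furan ring and would also pull electron density out of the aryl ring. The 4-chlorophenyl member should stand below it, since its halogen would lie away from the reacting centre while the conjugative penalty would remain. The forecaster thought that the propyl chain would leave the dipole unconjugated and reactive. The (methoxycarbonyl)methyl member was thought to be unconjugated as well, and the forecaster reasoned that its ester would pull inductively through the methylene. That pull should lower the empty orbital of the dipole and improve the match with the electron-rich alkyne, so this member was expected to have the lowest barrier of the four, below propyl.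

Now the barriers. What follows is electronic energy at ωB97M-V/def2-TZVP on geometries from B3LYP-D3(BJ)/def2-SVP in the gas phase wherever nothing else is named, with each barrier counted from the separated molecules. On the order of the four members: the blind forecast that the barriers would rise in the order the (methoxycarbonyl)methyl member, the propyl member, the 4-chlorophenyl member and the 2-fluorophenyl member holds as far as the calculation tells them apart: in rising order of the barrier in electronic energy above the separated molecules at ωB97M-V/def2-TZVP//B3LYP-D3(BJ)/def2-SVP in the gas phase: the (methoxycarbonyl)methyl member, 9.0 kcal/mol; the 2-fluorophenyl member, 10.1 kcal/mol, and the 4-chlorophenyl member, 10.3 kcal/mol, and the propyl member, 11.0 kcal/mol, about the same. Across the series the calculation finds a range of 2.0 kcal/mol between the lowest and the highest value of the barrier in electronic energy above the separated molecules at ωB97M-V/def2-TZVP//B3LYP-D3(BJ)/def2-SVP in the gas phase in the series.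

Which other quantity changes from member to member? The energy of the whole reaction is the next one to look at. The calculated values stand in rising order of the reaction energy in electronic energy between the separate, relaxed molecules of the two sides at ωB97M-V/def2-TZVP//B3LYP-D3(BJ)/def2-SVP in the gas phase: the (methoxycarbonyl)methyl member, -89.5 kcal/mol; the 2-fluorophenyl member, -86.2 kcal/mol, and the 4-chlorophenyl member, -86.0 kcal/mol, about the same; the propyl member, -83.9 kcal/mol.

Next come the transition states themselves. By bond order is meant the Wiberg bond order in the IAO basis, at B3LYP-D3(BJ)/def2-SVP. The transition state is early in all four members. At the sulfur side of the new ring, the optimised structures line up in rising order of the length of S7-C2 at the transition state: the 4-chlorophenyl member, 2.51 Å, and the 2-fluorophenyl member, 2.52 Å, about the same; the propyl member, 2.58 Å; the (methoxycarbonyl)methyl member, 2.63 Å. At the carbon side, the two aryl members have C5-C3 measuring 2.39 Å at the transition state of the 2-fluorophenyl member and C5-C3 measuring 2.39 Å at the transition state of the 4-chlorophenyl member. The two members with a methylene on C5 have C5-C3 measuring 2.37 Å at the transition state of the propyl member and C5-C3 measuring 2.35 Å at the transition state of the (methoxycarbonyl)methyl member.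

Bond orders give a second view of these two new bonds, member by member. In the calculation, C5-C3 stands at 18% of its change in bond order at the transition state of the 2-fluorophenyl member, and S7-C2 stands at 26% of its change in bond order. The 4-chlorophenyl member has a pair of its own: C5-C3 stands at 18% of its change in bond order at the transition state of the 4-chlorophenyl member, and S7-C2 stands at 26% of its change in bond order. For the propyl chain, C5-C3 stands at 18% of its change in bond order at the transition state of the propyl member, and S7-C2 stands at 23% of its change in bond order. For the member with the ester group, C5-C3 stands at 18% of its change in bond order at the transition state of the (methoxycarbonyl)methyl member, and S7-C2 stands at 22% of its change in bond order. S7-C2 and C5-C3 are about equally far along at the transition state of the (methoxycarbonyl)methyl member.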